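A: On seeing the structures, the forecaster thought of a shift of the methoxy group within one molecule. The reactant is `C=[C:9]([O:2]C)[C:6](N)=[C:1]=[O:4]` and the product is `C=[C:9]=[C:6](N)[C:1](=[O:4])[O:2]C`.

B: Read me the bonds as drawn.

A: O2 carries the methyl group and sits on C9. C9-O2 breaks. O2-C1 forms, and C1 is the ketene carbon that bears O4. C6 stands between C9 and C1 and carries the amino group. The reacting atoms C9, C6, C1 and O2 close a ring of four atoms at the transition state.

B: How did the forecaster get from there to a barrier?

A: The forecaster reasoned that C1 offers an empty orbital toward O2. It reasoned that a lone pair on O2 could add there directly, so the barrier should stay below that of a forbidden shift. Against this, the forecaster argued that the amino group on C6 would feed electrons into the ketene and would make C1 a poorer target. The forecaster thought that the same group would strengthen the link from C6 to C9 in the reactant. Both effects were expected to push the barrier up.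

B: And the geometry?

A: The forecaster reasoned that in a ring this small the two bonds to O2 could not differ greatly, since both ends should stay bound. The forecaster assumed a release of energy in the step, so it expected the breaking bond to be the shorter of the two at the saddle point. The forecaster concluded that the transition state would be central.

B: Then to the calculation. Start with the new bond. How close has O2 come to C1?

A: The optimised saddle point has an O2-C1 distance of 1.55 Å at the transition state. On this distance, the forecast of 1.92 Å for O2-C1 is 0.37 Å longer than the calculated value.

B: Where does that bond end up?

A: The ester of the product shows an O2-C1 distance of 1.34 Å at the product end of the path.

B: Now the old bond. What was it to begin with?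

A: The vinyl ether starts with a C9-O2 distance of 1.36 Å at the reactant end of the path. At the top of the path the calculation finds a C9-O2 distance of 1.80 Å at the transition state. The forecast of 1.82 Å for C9-O2 is 0.02 Å longer than the calculated value and counts as a hit. The guess that the breaking bond would be the shorter of the two at the saddle point does not hold: it is the longer.

B: Lengths are one yardstick. What do the bond orders say, and how are they defined?

A: A word on definitions: charges are IAO charges and bond orders are Wiberg bond orders in the IAO basis, at B3LYP-D3(BJ)/def2-SVP. By that yardstick the ring holds O2-C1 with a bond order of 0.69 at the transition state and C9-O2 with a bond order of 0.48.

B: And the carbon frame between them?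

A: The frame has C9-C6 with a bond order of 1.35 and C6-C1 with a bond order of 1.21. The carbonyl is C1-O4 with a bond order of 1.82.

B: How far along its own change is each bond to O2?

A: O2-C1 stands at 63% of its change in bond order. C9-O2 stands at 55% of its change in bond order. Also, on average the two forming and breaking bonds stand at 59% of their change in bond order.

B: So where on the path does the saddle point lie?

A: The blind forecast that the transition state would be central holds: this is a central transition state. As for the course, along the path the bonds change in one stage.

B: Does charge move on O2 or C1 on the way up?

A: The reactant has O2 with a charge of -0.34 e at the reactant end of the path and C1 with a charge of 0.41 e. The saddle point has O2 with a charge of -0.29 e at the transition state and C1 with a charge of 0.44 e.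

B: Now the energies. Under which convention?

A: For the energies, what follows is electronic energy at ωB97M-V/def2-TZVP on geometries from B3LYP-D3(BJ)/def2-SVP in the gas phase wherever nothing else is named, with each barrier counted from the minimum at the reactant end of the path. The step as a whole comes with a -11.5 kcal/mol reaction energy in electronic energy between the minima at the two ends of the path at ωB97M-V/def2-TZVP//B3LYP-D3(BJ)/def2-SVP in the gas phase.

B: And how high is the climb?

A: The four-atom ring costs a barrier in electronic energy above the minimum at the reactant end of the path at ωB97M-V/def2-TZVP//B3LYP-D3(BJ)/def2-SVP in the gas phase that comes to 37.9 kcal/mol. For this height, the blind forecast of 33.0 kcal/mol for the barrier in electronic energy above the minimum at the reactant end of the path at ωB97M-V/def2-TZVP//B3LYP-D3(BJ)/def2-SVP in the gas phase lies 4.9 kcal/mol under the calculated value.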